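`[N-:3]=[N+:6]=[O:1].COC(OC)/[CH:2]=[CH:4]\C>>COC(OC)[C@H:2]1[N:3]=[N:6][O:1][C@H:4]1C`

`[N-:3]=[N+:6]=[O:1].C/[CH:4]=[CH:2]\CC#N>>C[C@H:4]1[O:1][N:6]=[N:3][C@H:2]1CC#N`

The pair shown is made of two reactions of a single class: each time, from left to right as drawn, a 1,3-dipolar cycloaddition of nitrous oxide to an alkene.

Same in both reactions: the left-hand side holds nitrous oxide, with O1 and N3 at its two ends and N6 in the middle, plus an alkene whose double bond joins C2 and C4, and C4 carries a methyl group. The right-hand side of each is a single molecule, a five-membered ring running O1, N6, N3, C2, C4 and back to O1. Two bonds are new there: O1-C4 forms and N3-C2 forms. C4-C2 drops to a single bond, and O1-N6 drops to a single bond, so both of those atom pairs stay joined. The formal charges on N3 and N6 on the left are absent from the ring.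

The one group that changes sits on C2. In the dimethoxymethyl member it is a carbon bearing two methoxy groups and a hydrogen; in the cyanomethyl member it is a methylene carbon bearing a cyano group. On each side of both reactions, that group is bonded directly to C2, an atom whose bonds change: an alkene carbon on the left, a ring carbon between N3 and C4 on the right.

Both reaction energies are defined alike: the difference between the separate, relaxed molecules of the two sides, with the left-hand side subtracted; neither the kind of energy nor the level changes: each number is an electronic reaction energy at B3LYP-D3(BJ)/def2-SVP; the same structures, those optimised in the gas phase, are used in both media; lower means further towards the negative; at 1.0 kcal/mol or less apart, two reaction energies are too close to call.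

In the gas phase the dimethoxymethyl member shows a reaction energy of -10.7 kcal/mol, the cyanomethyl member one of -8.6 kcal/mol; the difference comes to 2.1 kcal/mol, and the lower value belongs to the dimethoxymethyl member.

The dimethoxymethyl member has a reaction energy of -11.6 kcal/mol in a conductor-like polarizable continuum model of toluene, the cyanomethyl member one of -9.6 kcal/mol; the two differ by 2.0 kcal/mol, with the dimethoxymethyl member the lower.

Subtracting the dimethoxymethyl member's reaction energy from the cyanomethyl member's gives the energy of a formal exchange: the cyanomethyl member's reaction forwards, the dimethoxymethyl member's backwards.

The step from the gas phase to the conductor-like model of toluene changes the reaction energy of the dimethoxymethyl member by -0.9 kcal/mol and that of the cyanomethyl member by -1.0 kcal/mol; with its sign, the difference is +2.1 kcal/mol before and +2.0 kcal/mol after the change, 0.1 kcal/mol apart.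

For this class the count runs over 242 pairs, which draw on 211 reactions: this change of medium shifts a reaction energy by 1.0 kcal/mol and the difference within a pair by 0.3 kcal/mol, median sizes; in eight pairs out of ten the difference changes by at most 0.6 kcal/mol; for the 177 pairs that can be ranked in the gas phase, the ranking in the conductor-like model of toluene is the same in 166, reversed in none and too close to call in 11; the pairs counted for the class include this pair.

In the case of one more pair from this class, estimate the difference in the conductor-like model of toluene by the one in the gas phase; eight times out of ten the two lie within 0.6 kcal/mol; of the 177 ranked pairs the ranking survives in 166; a difference changes by 0.3 kcal/mol in the median, a reaction energy on its own shifts by 1.0 kcal/mol: at least twice as much; agreement between the two settings is counted; the accuracy of the continuum model is a separate matter.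

The rule, applied to this pair, misses by 0.1 kcal/mol, within the 0.6 kcal/mol allowed; the dimethoxymethyl member stays the lower member, in the gas phase and in the conductor-like model of toluene.

How often such an estimate holds was counted on some computed cases of the class; for further cases it may hold less often.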